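Let us start with what the drawing itself tells us. The diene `CC(=O)/[CH:5]=[CH:6]/[CH:3]=[CH2:4]` carries an acetyl group on C5, so one end of the four-carbon chain C5, C6, C3, C4 sits next to a carbonyl carbon, while the other end, C4, is a plain methylene end. The partner `C[N:9]=[O:1]` is short: a methyl group on N9, and O1 with nothing else on it. In the product `CC(=O)[C@H:5]1[CH:6]=[CH:3][CH2:4][O:1][N:9]1C` we read off a six-membered ring that holds nitrogen and oxygen side by side.

Which bonds have to change to get there? C5-N9 forms and C4-O1 forms, so the nitrogen goes to the carbon that bears the acetyl group and the oxygen goes to the methylene end. Inside the chain, C5-C6 drops to a single bond, C3-C4 drops to a single bond, and C6-C3 rises to a double bond. N9-O1 drops to a single bond and stays in the ring. At the saddle point the reacting atoms form a ring of six atoms, and the calculation labels this approach exo, with the acetyl carbonyl group s-trans to the C5-C6 double bond.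

Now we need an energy, and with it a convention: the level is B3LYP-D3(BJ)/def2-SVP in the gas phase and the energies are given in electronic energy, unless something else is named; a barrier is counted from the separated molecules. How high is the climb on the geometry's own level? For this step we get an 11.3 kcal/mol barrier in electronic energy above the separated molecules at B3LYP-D3(BJ)/def2-SVP in the gas phase. And what lies on the product side? There we find a -31.5 kcal/mol reaction energy in electronic energy between the separate, relaxed molecules of the two sides at B3LYP-D3(BJ)/def2-SVP in the gas phase.

The open question for the whiteboard is this: what does the same saddle point cost when other levels are put on these optimised structures? We go name by name. We begin by keeping the first name and taking the Pople basis, which gives a 19.0 kcal/mol barrier in electronic energy above the separated molecules at B3LYP/6-31G(d)//B3LYP-D3(BJ)/def2-SVP in the gas phase. Against the starting number, in electronic energy in the gas phase, the change from B3LYP-D3(BJ)/def2-SVP to B3LYP/6-31G(d)//B3LYP-D3(BJ)/def2-SVP raises the barrier, counted from the separated molecules, by 7.7 kcal/mol.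

Next the Minnesota pair, one basis set after the other. The single point with the Pople basis yields a 16.1 kcal/mol barrier in electronic energy above the separated molecules at M06-2X/6-31G(d)//B3LYP-D3(BJ)/def2-SVP in the gas phase. Written as a difference, in electronic energy in the gas phase, the change from B3LYP-D3(BJ)/def2-SVP to M06-2X/6-31G(d)//B3LYP-D3(BJ)/def2-SVP raises the barrier, counted from the separated molecules, by 4.8 kcal/mol. With the triple-zeta basis the calculation returns a 19.6 kcal/mol barrier in electronic energy above the separated molecules at M06-2X/def2-TZVP//B3LYP-D3(BJ)/def2-SVP in the gas phase. Here in electronic energy in the gas phase, the change from B3LYP-D3(BJ)/def2-SVP to M06-2X/def2-TZVP//B3LYP-D3(BJ)/def2-SVP raises the barrier, counted from the separated molecules, by 8.3 kcal/mol. The product side at that level comes out as a -33.7 kcal/mol reaction energy in electronic energy between the separate, relaxed molecules of the two sides at M06-2X/def2-TZVP//B3LYP-D3(BJ)/def2-SVP in the gas phase.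

What remains are the two range-separated names on our board. For one of them, in electronic energy in the gas phase, the change from B3LYP-D3(BJ)/def2-SVP to ωB97M-V/def2-TZVP//B3LYP-D3(BJ)/def2-SVP raises the barrier, counted from the separated molecules, by 9.0 kcal/mol. For the other, in electronic energy in the gas phase, the change from B3LYP-D3(BJ)/def2-SVP to ωB97X-D/def2-TZVP//B3LYP-D3(BJ)/def2-SVP raises the barrier, counted from the separated molecules, by 9.3 kcal/mol.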